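How far along its path does the saddle point of this step lie, and where does it stand among the steps of its class? The groups on and next to the reacting atoms can be read off the reaction as drawn: `c1cncc([C:8](=[O:3])[SiH3:1])c1>>c1cncc([C:8][O:3][SiH3:1])c1`. On the left stands `O=C([SiH3])c1cccnc1`, and on the right stands `[SiH3]O[C]c1cccnc1`. As drawn, from left to right, this step is a 1,2-shift of silicon from carbon to oxygen in an acylsilane.

The reacting atoms are Si1, C8 and O3. In the reactant they form a chain with C8 in the middle. C8 and O3 make up the carbonyl group, and C8 carries two further groups: the silyl group through Si1, and a pyridine ring, attached directly by one of its carbons. Si1 bears three hydrogens, and its fourth bond goes to C8. O3 bears no group other than C8 in the reactant. C8 bears no hydrogen on either side of the reaction.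

The ring has six atoms, five carbons and one nitrogen. The ring carbon that bears the carbonyl group is separated from the ring nitrogen by one ring carbon. The four remaining ring carbons each carry one hydrogen, and the ring has no other substituent. The ring nitrogen is bonded to none of the reacting atoms, and it carries no group of its own.

One bond forms, one breaks, and one changes its order. Si1-O3 forms. Si1-C8 breaks. C8-O3 drops to a single bond. No bond of the ring changes, and the link between the ring and C8 stands on both sides as drawn.

Counting neighbours gives the same account atom by atom. Si1 has four neighbours on both sides, its three hydrogens and one heavy atom, which is C8 on the left and O3 on the right. O3 goes from one neighbour to two, C8 and Si1, and now stands in the middle of the chain. C8 goes from three neighbours to two, O3 and the ring carbon, and is drawn as a divalent carbon. No formal charge is drawn on either side. The two structures are built from the same atoms.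

How far a bond has come means the share that it has made of its change in Wiberg bond order between the path's two ends; energies are electronic, at B3LYP-D3(BJ)/def2-SVP, in the gas phase, counted from the minimum at the reactant end of the path. The step has a barrier of 35.3 kcal/mol and a reaction energy of +32.4 kcal/mol. The saddle point in numbers: Si1-O3 1.83 Å (bond order 0.45) and Si1-C8 2.05 Å (bond order 0.49). There the two forming and breaking bonds have come 56% of their way on the mean; in its class, 50 steps computed alike, the median is 56% and eight of ten lie between 50% and 62%: this step lies inside that span. These steps split at their median reaction energy, +32.5 kcal/mol: the less uphill half has its saddle points at a median of 51%, the other half at 58%: in this class the bonds have come less far at the saddle points of the less uphill steps; this step is of the less uphill half. Beside two other classes computed alike, from the most downhill on, each with its median reaction energy and the median of how far the bonds have come at its saddle points: a Curtius rearrangement, 222 steps: -47.6 kcal/mol, 34%; a Diels-Alder reaction of a 2-pyrone with an alkene, 34 steps: -13.6 kcal/mol, 40%; this step's class, 50 steps: +32.5 kcal/mol, 56%. Within 6 points of the median of this step's class: there lie eight of ten or more of its steps, and so much a next step of the class has to allow for; less far the less uphill that next step is. At the more reliable ωB97M-V/def2-TZVP the median reaction energy for the Curtius rearrangement would be about -56 kcal/mol in place of -47.6 kcal/mol. At ωB97M-V/def2-TZVP the median reaction energy for the Diels-Alder reaction of a 2-pyrone with an alkene would be about -21 kcal/mol in place of -13.6 kcal/mol.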